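Student: Which bonds change in `CCC/[CH:6]=[S+:8]/[O-:2].C[C:1]#[C:5]Br>>CCC[C@@H:6]1[S:8][O:2][C:5](Br)=[C:1]1C`, and where does the barrier of this step stand within its class?

Tutor: The bonds to be made are C6-C1 and O2-C5; nothing breaks outright as drawn, while C6-S8 drops to a single bond and C1-C5 drops to a double bond. The step drawn here, read from left to right, is a 1,3-dipolar cycloaddition of a sulfine (a thiocarbonyl oxide) to an alkyne. This sulfine has two forms, and this step starts from the one with the larger group on carbon across from the oxygen; its barrier and reaction energy count from that form alone. The sulfine `CCC/[CH:6]=[S+:8]/[O-:2]` has a carbon, C6, that carries a propyl chain and one hydrogen and is doubly bonded to S8. S8 bears the formal positive charge and is singly bonded to O2, which bears the formal negative charge. The alkyne `C[C:1]#[C:5]Br` has its triple bond between C1, which carries a methyl group, and C5, which carries a bromine atom. The product `CCC[C@@H:6]1[S:8][O:2][C:5](Br)=[C:1]1C` is a five-membered ring in which S8 and O2 are neighbours, and both formal charges are gone. The drawing gives C6 a defined configuration in the product. A solvent model enters by single points alone, on the geometries optimised in the gas phase; one level serves throughout, B3LYP-D3(BJ)/def2-SVP, and the energies are electronic; the zero of every barrier is the separated molecules. This step has a barrier of 14.3 kcal/mol in the gas phase and one of 16.0 kcal/mol in a conductor-like polarizable continuum model of acetonitrile; the shift with the change of medium is +1.7 kcal/mol. Among the steps counted for the class, 695 in all, eight of ten shifts lie from +1.5 kcal/mol to +4.2 kcal/mol, around a median of +3.1 kcal/mol; this step, itself counted, lies within that span. With a further step of the class in view, to get the barrier in the conductor-like model of acetonitrile, add 3.1 kcal/mol to the one in the gas phase, plus or minus 1.6 kcal/mol, the span's greatest distance from the median; the margin is on the shift alone, not on how true the continuum model is; more than half of the median shift is margin here (1.6 kcal/mol of 3.1 kcal/mol): the direction carries to a further step, the size much less so. On the present step 14.3 kcal/mol plus 3.1 kcal/mol comes out at 17.4 kcal/mol, and the calculation in the conductor-like model of acetonitrile has 16.0 kcal/mol; the gap, 1.4 kcal/mol, lies inside the margin; with nothing added the gap would be 1.7 kcal/mol. The def2-SVP basis is too small for the bonds of oxidised sulfur. With the geometries unchanged, a better level, ωB97M-V/def2-TZVP, gives this step a gas-phase barrier of 23.8 kcal/mol.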